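Take the bonds that have to be made and broken in `[BH3-:9][NH3+:4].COc1ccccc1[C:5](C(F)F)=[O:1]>>[BH2:9][NH2:4].COc1ccccc1[C@@H:5](C(F)F)[OH:1]`: H4-O1 and H9-C5 form, H4-N4 and B9-H9 break. As drawn, from left to right, this step is a transfer of two hydrogens from an amine borane to a carbonyl group.

What is each molecule? The first is the amine borane, in which B9 and N4 are bonded to each other. B9 carries three hydrogens and a formal negative charge; N4 carries three hydrogens and a formal positive charge. One hydrogen on each atom moves: H9 on B9 and H4 on N4. The other two hydrogens on each atom stay where they are drawn.

The second molecule is a ketone. What does C5 bear? It has O1 by a double bond, a difluoromethyl group and a benzene ring. That six-membered ring carries a methoxy group on the carbon next to the one bonded to C5. No bond of the ring, the methoxy group or the difluoromethyl group stands among those that change.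

Which hydrogen goes where? H9 passes from B9 to C5, and H4 passes from N4 to O1. You can read this as a pair of neighbouring atoms giving up one hydrogen each and another pair of neighbouring atoms receiving them. C5-O1 drops to a single bond.

What is new in the products? The ketone is now an alcohol: C5 bears the former H9 and a hydroxyl group, its oxygen O1 holding the former H4, and with its two old carbon groups C5 is a stereocentre, drawn in one configuration. B9 and N4 now bear two hydrogens each, and neither carries a formal charge.

Barriers from the complex of the two partners, in electronic energy, in the gas phase, on geometries optimised at B3LYP-D3(BJ)/def2-SVP. A complex of the two molecules lies 10.8 kcal/mol below them at M06-2X/def2-TZVP, and the saddle point 0.8 kcal/mol below them: counted from the separated molecules the barrier would be negative, so the barriers here count from the complex. 10.0 kcal/mol at M06-2X/def2-TZVP, 11.9 kcal/mol at ωB97M-V/def2-TZVP: this step's barrier moves by +1.9 kcal/mol between the two. That move has a median of +2.3 kcal/mol in its class (155 steps computed alike) and runs from +1.7 kcal/mol to +2.9 kcal/mol in eight of ten: this step lies inside that span. In eight of ten or more of these steps the class's median, added to the barrier at M06-2X/def2-TZVP, gave the barrier at ωB97M-V/def2-TZVP to within 0.6 kcal/mol: on a next step of the class computed alike allow for that much. This step's own sum, 12.3 kcal/mol, misses its barrier at ωB97M-V/def2-TZVP by 0.4 kcal/mol: within the allowance; taken as it is, the barrier at M06-2X/def2-TZVP misses that at ωB97M-V/def2-TZVP by 1.9 kcal/mol; this step is one of the 155 steps counted.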